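`C[S@:5](=[O:8])[CH2:2][CH2:1]c1cccc(F)c1`

Reading the drawing for later. S5 is the sulfoxide sulfur: it bears a methyl group and O8, and its configuration is specified. It also bears the methylene carbon C2, which is joined to C1. C1 is a benzylic carbon on a ring with fluorine meta to the chain, and H1 is one of the two hydrogens on C1, one carbon away from the carbon that holds sulfur.

The step with its labels: `C[S@:5](=[O:8])[CH2:2][CH2:1]c1cccc(F)c1>>C[S:5][OH:8].Fc1cccc([CH:1]=[CH2:2])c1`.

The step drawn here, read from left to right, is a sulfoxide syn elimination.

The left side is one molecule, `C[S@:5](=[O:8])[CH2:2][CH2:1]c1cccc(F)c1`, the sulfoxide with its methyl group on sulfur and its fluoroaryl ethyl chain. The right side is two molecules: `C[S:5][OH:8]`, a small sulfenic acid with the methyl group on sulfur and a hydrogen on oxygen, and `[CH2:2]=[CH:1]c1cccc(F)c1`, a styrene with the fluorine meta to the vinyl group. Two bonds are gone on the product side, H1-C1 and C2-S5, and one is new, H1-O8. C1-C2 rises to a double bond, with C2 as the methylene end of the vinyl group and C1 as the carbon on the ring. The sulfur-oxygen link, drawn double on the left, is drawn single on the right. The sulfur of the product has no configuration specified.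

Throughout this class one molecule becomes two; for both reaction energies the reactant side's energy is taken off the product side's: a difference between the separate, relaxed molecules of the two sides; the geometries, the harmonic frequencies and the energies all come from one level, B3LYP-D3(BJ)/def2-SVP in the gas phase; each species counts as an ideal gas at 1 atm, 298.15 K. This step's reaction energy is 10.8 kcal/mol in electronic energy and -4.8 kcal/mol in free energy: a correction of -15.6 kcal/mol. One molecule ends as two, so vibration has turned into free motion: the entropy term alone comes to -13.4 kcal/mol; the rest of the correction, -2.2 kcal/mol, is zero-point energy and thermal enthalpy. Class aside, over 8,144 computed steps in which one molecule becomes two, none larger than 24 non-hydrogen atoms, the correction has a median of -15.1 kcal/mol, and four in five lie between -17.1 kcal/mol and -13.3 kcal/mol; for a step whose class is not counted, that gives: electronic reaction energy less 15.1 kcal/mol, margin 2.0 kcal/mol. The margin is too narrow for some kinds of splitting, though, which take off about 18 kcal/mol. Narrowed to this class (93 counted steps) the median correction is -15.5 kcal/mol and four in five fall between -17.1 kcal/mol and -14.4 kcal/mol; this step's own correction lies inside that range. With the class known, take 15.5 kcal/mol off a further step's electronic reaction energy to get the one in free energy, with a margin of 1.6 kcal/mol (how far that range reaches from its median); the two margins come from how far the corrections scatter; the error of the level itself is in neither. For this step the count of molecules alone leads to -4.3 kcal/mol, the calculation to -4.8 kcal/mol: a gap of 0.5 kcal/mol, inside the count's margin of 2.0 kcal/mol. With the class known, 10.8 kcal/mol less 15.5 kcal/mol comes to -4.7 kcal/mol, which leaves 0.1 kcal/mol to the computed -4.8 kcal/mol, inside the class's margin of 1.6 kcal/mol; the nearer estimate is the class's. The def2-SVP basis is too small for the bonds of oxidised sulfur. On the same geometries the more reliable ωB97M-V/def2-TZVP gives this step an electronic reaction energy of +18.0 kcal/mol. In free energy that makes +2.4 kcal/mol, which is uphill, not downhill.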